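What can be known about a reaction before any energy exists? The forecaster could see the structures, the bonds that change, the level and the medium that were asked for. What it could not see was any number of the calculation. The step as drawn is `c1ccc([C:7]#[N+:4][CH2-:8])cc1.[CH2:3]=[CH2:2]>>c1ccc([C:7]2=[N:4][CH2:8][CH2:2][CH2:3]2)cc1`. As drawn, from left to right, this step is a 1,3-dipolar cycloaddition of a nitrile ylide to an alkene. Partner A is `[CH2-:8][N+:4]#[C:7]c1ccccc1`, which bears N4, C7 and C8, and partner B is `[CH2:3]=[CH2:2]`, which bears C2 and C3.

What do the drawings alone settle? In partner A, C7 carries the phenyl ring and is triply bonded to N4. N4 carries C8, and the formal charges sit on these two atoms, positive on N4 and negative on C8. Partner B is a double bond between C2 and C3 with nothing attached to either carbon except hydrogen. Two bonds form, C7-C3 and C8-C2, while C3-C2 drops to a single bond and C7-N4 to a double bond. The product is a five-membered ring that keeps the phenyl group and holds one carbon-nitrogen double bond.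

The drawings settle nothing about heights or distances, and for those one has only reasoning. The forecaster pictured partner A as an electron-rich dipole with a high-lying occupied orbital. It judged partner B to be a poor acceptor. The forecaster reasoned that electrons would flow mainly from partner A into the empty orbital of partner B. It reasoned that the distortion needed to bend the linear partner A would set the barrier.

The two ends of the dipole should not behave alike. The forecaster reasoned that the donor character would be concentrated on C8, which is probably mistaken, since in such a nitrile ylide the more nucleophilic end is usually the nitrile carbon, C7. On its own premise, it expected C7 to be the less nucleophilic end, with the phenyl group in the way of approach. It therefore expected C8-C2 to be the shorter forming bond at the transition state and C7-C3 the longer one. The forecaster judged the ring formation to be strongly exothermic. The transition state should then come early on the path, with both forming bonds still long and partner A only moderately bent.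

Each of these claims needs its own number, and the energies come first. The level is ωB97M-V/def2-TZVP//B3LYP-D3(BJ)/def2-SVP in the gas phase and the energies are given in electronic energy, unless something else is named; a barrier is counted from the separated molecules. What separates the two sides of the reaction? The computed answer is a reaction energy of -79.4 kcal/mol in electronic energy between the separate, relaxed molecules of the two sides at ωB97M-V/def2-TZVP//B3LYP-D3(BJ)/def2-SVP in the gas phase. That figure alone says nothing about the climb, so the next thing to ask about is the transition state. How much does each partner pay for its deformation there, and how much comes back from their interaction? The 9.8 kcal/mol of electronic energy to distort partner A, the 2.4 kcal/mol of electronic energy to distort partner B and the electronic interaction energy of -10.0 kcal/mol between them add up to the barrier of 2.2 kcal/mol in electronic energy above the separated molecules at B3LYP-D3(BJ)/def2-SVP in the gas phase. The electronic distortion energy of partner B at B3LYP-D3(BJ)/def2-SVP in the gas phase, 2.4 kcal/mol, is smaller than that of partner A, 9.8 kcal/mol. The climb to the transition state comes out as a barrier of 5.1 kcal/mol in electronic energy above the separated molecules at ωB97M-V/def2-TZVP//B3LYP-D3(BJ)/def2-SVP in the gas phase. The blind forecast of 9.0 kcal/mol for the barrier in electronic energy above the separated molecules at ωB97M-V/def2-TZVP//B3LYP-D3(BJ)/def2-SVP in the gas phase lies 3.9 kcal/mol over the calculated value.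

An energy gives no distances, so the geometry has to be examined bond by bond. Take the bond at the phenyl-bearing carbon. The optimised structures have C7-C3 measuring 1.52 Å at the product end of the path and C7-C3 measuring 2.44 Å at the transition state. The forecast of 2.55 Å for C7-C3 is 0.11 Å longer than the calculated value and counts as a hit. What of the bond at the methylene end of partner A? Here the optimised structures have C8-C2 measuring 1.55 Å at the product end of the path and C8-C2 measuring 2.52 Å at the transition state. The forecast of 2.22 Å for C8-C2 is 0.30 Å shorter than the calculated value. The guess that C8-C2 would be the shorter forming bond at the transition state does not hold: C7-C3 is the shorter one.

A distance still leaves open how much bonding exists at that distance, and that needs a second measure. By bond order is meant the Wiberg bond order in the IAO basis, by charge the IAO charge, at B3LYP-D3(BJ)/def2-SVP. The forming bonds stand at a C7-C3 bond order of 0.24 at the transition state and a C8-C2 bond order of 0.23. For the two bonds already present in the partners, the same point has a C3-C2 bond order of 1.74 and a C8-N4 bond order of 1.46. How much charge has crossed between the partners by then? Partner A has given up 0.10 e of charge at the transition state, and partner B has taken up 0.10 e of charge at the transition state.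

One question remains: where on the path does this point lie? On average the two forming bonds stand at 22% of their change in bond order at the transition state, with a synchronicity of 0.99 at the transition state. Along the path the bonds change in one stage. The blind forecast that the transition state would be early holds: the saddle point is early.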